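`O=[N+]([O-])[C@@H]1[C@@H](C2CC2)[C@@H:8]2[CH:9]=[N:5][C@H:7]1[N:4]=[N:3]2>>O=[N+]([O-])[C@@H]1[C@@H](C2CC2)[CH:8]=[CH:9][N:5]=[CH:7]1.[N:3]#[N:4]`

`CC(C)(C)[C@H]1[C@H]([N+](=O)[O-])[C@H:7]2[N:4]=[N:3][C@@H:8]1[CH:9]=[N:5]2>>CC(C)(C)[C@H]1[C@H]([N+](=O)[O-])[CH:7]=[N:5][CH:9]=[CH:8]1.[N:3]#[N:4]`

As drawn, from left to right, either reaction is a retro-Diels-Alder loss of dinitrogen from the bridged adduct of an azine and an alkene or allene.

What stays the same in both reactions is the ring system and everything that happens to it. The cyclopropyl member and the tert-butyl member each start from a bridged skeleton with two bridgehead carbons, C7 and C8, joined by three bridges of two atoms each. One bridge is N3 and N4, double-bonded to each other, with N3 on C8 and N4 on C7. The second bridge is C9 and N5, also double-bonded, with C9 on C8 and N5 on C7. The third bridge is two saturated ring carbons. One of them carries a nitro group and is bonded to C7 in both members.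

In both reactions C8-N3 breaks and N4-C7 breaks, and no new link between atoms forms. N3 and N4 leave as dinitrogen, with a triple bond between them. In the ring that remains, C8-C9 rises to a double bond, C7-N5 rises to a double bond, and N5-C9 drops to a single bond.

The one group that is changed sits on the other saturated carbon, the one bonded to C8: a cyclopropyl group in the cyclopropyl member, a tert-butyl group in the tert-butyl member. That places it next to a reacting atom, and its own ring carbon keeps all its bonds as drawn.

Each reaction gives dinitrogen and a ring of six atoms, five carbons and one nitrogen, which still carries the nitro group and the changed group on its two saturated carbons.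

At 1.0 kcal/mol or less a gap counts as too close to call; the two barriers have the same kind of zero: the reactant at its lowest located minimum; the numbers compared are electronic energies in the gas phase; each structure is the one optimised at B3LYP-D3(BJ)/def2-SVP, whatever the level of its energy.

The cyclopropyl member's barrier stands at 7.0 kcal/mol and the tert-butyl member's at 8.1 kcal/mol at B3LYP/def2-SVP; the gap is 1.1 kcal/mol, and the lower barrier is the cyclopropyl member's.

At B3LYP-D3(BJ)/def2-SVP the barrier is 7.3 kcal/mol for the cyclopropyl member and 8.3 kcal/mol for the tert-butyl member; the gap, 1.0 kcal/mol, is too close to call.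

Set against B3LYP/def2-SVP, B3LYP-D3(BJ)/def2-SVP moves the cyclopropyl member's barrier by +0.3 kcal/mol and the tert-butyl member's by +0.2 kcal/mol; the gap, the tert-butyl member's barrier less the cyclopropyl member's, goes from +1.1 kcal/mol to +1.0 kcal/mol: a move of 0.1 kcal/mol.

Taking the counted pairs of the class together, 416 pairs of 385 reactions, a single barrier moves by a median of 0.3 kcal/mol, the gap of a pair by a median of 0.1 kcal/mol, signs left aside; eight of ten gaps stay within 0.3 kcal/mol; the order that is called at B3LYP/def2-SVP, in 70 pairs, stands at B3LYP-D3(BJ)/def2-SVP in 51, is turned round in none and is too close to call in 19; this pair is one of those counted.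

As for a further pair of this class, the gap at B3LYP-D3(BJ)/def2-SVP is estimated as the gap at B3LYP/def2-SVP, plus or minus 0.3 kcal/mol in eight cases of ten; a single barrier is another matter: its median move, 0.3 kcal/mol, is at least twice the gap's, 0.1 kcal/mol; what is counted is what the change of level does to a pair's gap, not the error of either level.

With 0.1 kcal/mol, the move of this pair's gap lies within the allowance of 0.3 kcal/mol; and the order that is called at B3LYP/def2-SVP cannot be called at B3LYP-D3(BJ)/def2-SVP.

How often such an estimate holds was counted on some computed cases of the class; for further cases it may hold less often.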